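The forecaster thought at once of a retro-ene type fragmentation with a ring of six reacting atoms. Let me set the structures down myself. The reactant is `C[C:7](=[N:8][CH2:1][CH2:2]C)[CH3:4]`. The products are `C[C:7]([N:8]=[CH2:1])=[CH2:4]` and `C[CH3:2]`. I read the changes off the drawings. C4-H4 breaks. C1-C2 breaks. C2-H4 forms. C4-C7 rises to a double bond. C7-N8 drops to a single bond. C1-N8 rises to a double bond. The ring of reacting atoms holds C4, H4, C2, C1, N8 and C7. That much I commit to.

Now the reasoning from the structures alone. The forecaster reasoned that H4 is handed to a saturated carbon with no pi acceptor to receive it. It reasoned that C2 would have to take up the hydrogen while giving up its sigma bond to C1. Orbital overlap was expected to be poor. The forecaster pictured a transition state with considerable ethyl radical or carbanion character. The barrier should therefore sit near the cost of breaking C1-C2 outright, and the forecaster thought the assisting hydrogen transfer would take something off it. On geometry, the forecaster argued that the ethyl fragment would need to be almost detached before it could accept H4. The hydrogen was expected to sit between its two carbons at similar distances. From these two similar distances the forecaster judged the transition state to be central.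

The energies are electronic energies at B3LYP-D3/TZVP in the gas phase, each side as the set optimised it, each molecule on its own: the energies and the saddle point come from the RGD1 data set, which assigned the saddle point to this reaction with a trained classifier and reports no path followed from it at a DFT level. Ours are the bond orders (Wiberg, IAO basis) and the IAO charges, at B3LYP-D3(BJ)/def2-SVP on the set's geometries.

I take the hydrogen as my opening question. Where does H4 sit in the ring? The optimised saddle point has a C2-H4 distance of 1.46 Å at the transition state. On this distance, the forecast of 1.45 Å for C2-H4 is 0.01 Å shorter than the calculated value and counts as a hit. I move to the carbon that gives the hydrogen up. On that side the geometry shows a C4-H4 distance of 1.33 Å. Here the forecast of 1.40 Å for C4-H4 is 0.07 Å longer than the calculated value and counts as a hit.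

Next the carbon-carbon bond that breaks. I find a C1-C2 distance of 2.39 Å. Its strength there comes as a bond order of 0.36 for C1-C2. For contrast, the bond order of C4-H4 at the transition state, 0.51, is larger than that of C1-C2, 0.36.

How far has each bond come? For the hydrogen pair: C2-H4 has made 42% of its change in bond order at the transition state, and C4-H4 has made 46% of its change in bond order. For the skeleton: C1-C2 has made 63% of its change in bond order. I want one figure for the three: on average the three forming and breaking bonds stand at 51% of their change in bond order. Now the position of the saddle point. The blind forecast that the transition state would be central holds: this is a central transition state.

The three bonds that only change order deserve a look as well. At the saddle point the calculation has a bond order of 1.31 for C4-C7 at the transition state, a bond order of 1.42 for C7-N8 and a bond order of 1.52 for C1-N8.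

Energies remain. I take the balance between the two sides, then the back reaction, then the forward climb. The step comes with a 22.5 kcal/mol reaction energy. The way back has a 51.9 kcal/mol reverse barrier above the separate products. The forward direction has a barrier above the reactant that comes to 74.5 kcal/mol. Against that height, the blind forecast of 95.0 kcal/mol for the barrier lies 20.5 kcal/mol over the calculated value.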